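The bonds of this step change in a ring of six reacting atoms at the saddle point: `C[C:9](C)=[CH2:4].C=C[CH:6]([OH:7])[CH:1]=O>>C=C[CH:6]=[O:7].C[C:9](C)([CH:1]=O)[CH3:4]`. In this step, as in every member of its class, a carbon-carbon bond forms, a carbon-hydrogen bond forms, a carbon-carbon bond breaks, a hydrogen-oxygen bond breaks, a carbon-oxygen single bond becomes a double bond and a carbon-carbon double bond becomes a single bond; the members are steps that start from two molecules, all from a public data set and recomputed here. Of a structure only the changing bonds, and which of them have an atom in common, decide on membership; 10 non-hydrogen atoms is the largest member's size.

What are the two molecules? One is isobutene, `[CH2:4]=[C:9](C)C`, in which C9 carries two methyl groups and a double bond to the methylene carbon C4. C9 bears no hydrogen. The other, `C=C[CH:6]([OH:7])[CH:1]=O`, is an aldehyde whose carbonyl carbon C1 bears one hydrogen and is joined by a single bond to C6. C6 bears one hydrogen, a vinyl group and a hydroxyl group, whose oxygen is O7 and whose hydrogen is H7. Both molecules are neutral as drawn.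

Which atoms does each molecule bring? Of the reacting atoms, isobutene holds C4 and C9, and the aldehyde holds C1, C6, O7 and H7.

Which bonds are exchanged between the two? H7 is bonded to O7 in the reactant and to C4 in the product: H7-O7 breaks and C4-H7 forms. C1 is bonded to C6 in the reactant and to C9 in the product: C1-C6 breaks and C9-C1 forms.

What happens to the bonds that remain between the reacting atoms? C6-O7 rises to a double bond, and C9-C4 drops to a single bond.

What is new in the products? One is acrolein, `C=C[CH:6]=[O:7]`, with a new carbonyl group at C6 and O7. The other is pivalaldehyde, `C[C:9](C)([CH3:4])[CH:1]=O`, in which C9 now has four carbon neighbours, one of them the aldehyde carbon C1, and C4 is a methyl carbon with the former H7 as its third hydrogen.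

In this class two molecules meet at the saddle point; level, geometries and harmonic frequencies: B3LYP-D3(BJ)/def2-SVP; ideal gases, 298.15 K, 1 atm each; barriers count from the separated molecules. A free energy of activation holds more than the electronic barrier: the changes in zero-point energy and thermal enthalpy, and the entropy change times minus the temperature. +10.4 kcal/mol: that is the correction of this step, whose barrier is 51.1 kcal/mol in electronic energy and 61.5 kcal/mol in free energy. +13.4 kcal/mol is the entropy term by itself: where two molecules moved and turned freely, one unit does so at the saddle point, and the rest has become vibration. Over 67 counted steps of the class: a median correction of +9.3 kcal/mol, +7.6 kcal/mol to +10.8 kcal/mol for four in five; this step's correction lies inside that range. The rule to carry over: electronic barrier plus 9.3 kcal/mol gives the barrier in free energy, within 1.7 kcal/mol for at least four in five counted steps. This step's own sum, 60.4 kcal/mol, misses the computed 61.5 kcal/mol by 1.1 kcal/mol: inside the margin. With the geometries unchanged, a better level, ωB97M-V/def2-TZVP, gives this step an electronic barrier of 64.3 kcal/mol.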